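`O=C1O[C@@H](C/N=C(\S)OCC(F)(F)F)CN1c1c[cH:1][c:4](-[n:3]2[n:5]nc3ccc[cH:7][c:6]32)[c:2](F)c1`
`CN(Cc1ccccc1)C(=O)c1nc2cccc[c:10]2[c:11](-[c:9]2[c:12]([F:14])ccc[cH:13]2)[n:15]1`

The part that moves is a single bond between two aromatic rings: N3-C4 in `O=C1O[C@@H](C/N=C(\S)OCC(F)(F)F)CN1c1c[cH:1][c:4](-[n:3]2[n:5]nc3ccc[cH:7][c:6]32)[c:2](F)c1`, case A, and C9-C11 in `CN(Cc1ccccc1)C(=O)c1nc2cccc[c:10]2[c:11](-[c:9]2[c:12]([F:14])ccc[cH:13]2)[n:15]1`, case B. You asked what it takes to spin that bond, and the answer begins with the drawings. In each the step is the passage of two joined aromatic rings through one plane. Everything below about energy and geometry comes from one place. The origin of both geometries and energies is the neural network potential OrbMol v2. Now compare the two axes by eye. Each has a benzene ring with a fluorine on it at one end and a fused ring system holding nitrogen atoms at the other. That is the likeness. The difference lies in the partner of the benzene ring. In case A the axis ends on N3, a nitrogen of the five-membered triazole ring of a benzotriazole. In case B it ends on C11, a carbon of the six-membered pyrimidine ring of a quinazoline.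

Take case A first, and put your finger on N3-C4. Each end of that bond has two ring neighbours, and those neighbours are what you read before anything else. Of the four atoms beside the axis of case A, C2 bears a fluorine, C1 bears a hydrogen, C6 belongs to a fused ring and N5 is bare. Going through the plane brings C6 of case A past C1 and N5 past C2. The angle between the two ring planes of case A is about 60° before the turn, 0° at the saddle point and about 60° after the turn. Where C6 of case A passes C1, H7···H1 closes to 1.81 Å at the saddle. Next comes the energy of that passage, and one convention applies to every value from here on. The measure is gas-phase electronic energy, from the first minimum. Climbing to the saddle point takes a 6.2 kcal/mol barrier for case A. Each barrier comes from one starting conformer only. The end of case A lies at 0.2 kcal/mol against the start, which counts as level. The potential mimics ωB97M-V/def2-TZVPD.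

Now do the same reading for case B, with your finger on C9-C11. Here the quinazoline takes the place of the benzotriazole, and the steps run in the same order. Next to the axis of case B, C13 bears a hydrogen, C12 bears a fluorine, N15 is bare and C10 belongs to a fused ring. In the flat form of case B C12 lines up with N15, and C13 with C10. The twist about C9-C11 of case B is about 60° before the turn, 9° in the transition state and about 60° after the turn. At the transition state, where C12 of case B meets N15, F14···N15 is down to 2.52 Å. The climb about this axis takes a barrier of 13.1 kcal/mol for case B. End minus start of case B is 0.8 kcal/mol, too little to call one the lower.

Set the two side by side. Case B has the higher barrier, 6.9 kcal/mol above that of case A. Before you pin that gap on the axis, look at the far ends of the drawings. Case A has an oxazolidinone ring on the carbon opposite C4, and that ring bears a side chain ending in a trifluoroethyl group. Case B has an amide on the carbon between the two ring nitrogens of the quinazoline, with a methyl and a benzyl group on the amide nitrogen. These molecules differ in more than the groups beside the axis. Finally, keep in mind what was followed: this turn alone, about the axis named in each drawing. A single saddle point was found per molecule, and others may exist.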